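Study notes on an alkoxide step, for later. Start at the reactant end, with every bond as drawn: `C[C:8](=[O:7])[C@@:2](C1OCCO1)([O-:6])[CH:5]1OCCO1>>C[C@@:8]([O-:7])([C:2](C1OCCO1)=[O:6])[CH:5]1OCCO1`. On the left, C2 carries O6, which holds the negative charge, and three carbon neighbours: C8, C5 and the ring carbon of a second ring. C8 is a carbonyl carbon, double-bonded to O7 and joined to a methyl group. C5 is a ring carbon. Each of the two rings has five atoms, two of them oxygen, and the two rings are the same as drawn. On the right, C8 carries O7, now the atom with the negative charge, along with the methyl group, C5 and C2, while C2 is a carbonyl carbon double-bonded to O6 and keeps the second ring.

As drawn, from left to right, this step is an alpha-ketol rearrangement of an alkoxide, a carbon group passing from the carbinol carbon to the carbonyl carbon.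

Reading the two sides against each other: C2-C5 breaks, C5-C8 forms, O6-C2 rises to a double bond and C8-O7 drops to a single bond. C2 and C8 stay joined to each other on both sides. The ring on C5 stays intact as drawn, and the second ring stays on C2.

Conventions for the numbers: what follows is electronic energy at B3LYP-D3(BJ)/ma-def2-SVP (with p functions on hydrogen) in a conductor-like polarizable continuum model of water wherever nothing else is named, with each barrier counted from the minimum at the reactant end of the path; the geometries were optimised in that medium too. Also, by bond order is meant the Wiberg bond order in the IAO basis, by charge the IAO charge.

Watch C5 and its two neighbours in the changes, C2 and C8: 1% into the stretch of the path in which the bonds change, the electronic energy at B3LYP-D3(BJ)/ma-def2-SVP (with p functions on hydrogen) in a conductor-like polarizable continuum model of water stands at 9.8 kcal/mol above the minimum at the reactant end of the path; C5-C8 is 2.35 Å long (bond order 0.03), C2-C5 is 1.67 Å long (0.81).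

Where does the transition state lie? The transition state lies at 51% of the stretch of the path in which the bonds change. Back to C5, C2 and C8: 51% into the stretch of the path in which the bonds change, the electronic energy at B3LYP-D3(BJ)/ma-def2-SVP (with p functions on hydrogen) in a conductor-like polarizable continuum model of water stands at 20.3 kcal/mol above the minimum at the reactant end of the path; C5-C8 is 2.20 Å long (bond order 0.29), C2-C5 is 2.28 Å long (0.27). At 51% of that stretch the path is not yet at its end: the energy there lies 19.4 kcal/mol above the minimum at the product end of the path. The step carries a reaction energy in electronic energy between the minima at the two ends of the path at B3LYP-D3(BJ)/ma-def2-SVP (with p functions on hydrogen) in a conductor-like polarizable continuum model of water that comes to 0.9 kcal/mol.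

How high is the barrier of this step? The climb comes out as a barrier in electronic energy above the minimum at the reactant end of the path at B3LYP-D3(BJ)/ma-def2-SVP (with p functions on hydrogen) in a conductor-like polarizable continuum model of water that comes to 20.3 kcal/mol. Right beside it stands a barrier in electronic energy above the minimum at the reactant end of the path at ωB97M-V/def2-TZVP//B3LYP-D3(BJ)/ma-def2-SVP (with p functions on hydrogen) in a conductor-like polarizable continuum model of water that comes to 27.4 kcal/mol.

How far have the bond changes come at the transition state? Judged by how far the bond changes have come at the transition state, 50% on average (under 40% early, over 60% late), the transition state is central; the per cent of the stretch says where it lies on the way, which is another measure.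

Which has come further there, C2-C5 or C5-C8? At the transition state, C5-C8 is less advanced than C2-C5.

And do these two bonds change together or one after the other? Along the path C2-C5 changes before C5-C8. Along the path the bonds change in one stage. C2-C5 reaches half of its change at 35% of the stretch of the path in which the bonds change, and C5-C8 reaches half of its change at 66% of that stretch.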